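Start with what sits where in `CO[C:6]1=[N:7][CH2:4][CH2:3]1`. The four-membered ring runs C6, N7, C4, C3 and back to C6. C6 carries the methoxy group through its oxygen and is joined to N7 by the one double bond of the ring. C4, the neighbour of N7, is a methylene group, and so is C3, the neighbour of C6. These two methylene groups are bonded to each other, so the saturated edge C3-C4 lies opposite the double bond C6-N7. The methoxy group therefore stands directly on a reacting atom, although its own carbon-oxygen bonds are not among the bonds that change.

The reaction as drawn is `CO[C:6]1=[N:7][CH2:4][CH2:3]1>>CO[C:6]([N:7]=[CH2:4])=[CH2:3]`. What must change can be read from the two sides. C3-C4 breaks. C3-C6 rises to a double bond, N7-C4 rises to a double bond, and C6-N7 drops to a single bond. All four of these bonds belong to the ring. The right-hand side, `[CH2:4]=[N:7][C:6](=[CH2:3])OC`, has no ring, and the methoxy group stays on C6. As drawn, from left to right, this step is a four-electron ring opening of a 1-azetine.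

What should one expect from these structures alone? The forecaster reasoned that no intermediate would be possible here. It reasoned that the loss of C3-C4 and the shift of the double bonds would be one delocalized process, and that a single transition state would carry it. The forecaster expected C3-C4 to need stretching before new conjugation could help. The forecaster argued that the imine nitrogen would take part less well than a carbon, and that the carbon-nitrogen double bond would be partly given up at the transition state. Against this it expected the conjugation of the open chain to help. The forecaster thought the methoxy group on C6 would ease the opening by supporting partial positive character at C3, a polarity that is probably mistaken, since this donor makes C3 the electron-rich end of the forming enol ether. The forecaster judged that the transition state would sit roughly midway, with stretching needed before any stabilization could set in.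

Now to the calculation and its conventions. Unless something else is named, an energy here is an electronic energy at B3LYP-D3(BJ)/def2-SVP in the gas phase, and a barrier is counted from the minimum at the reactant end of the path. By bond order is meant the Wiberg bond order in the IAO basis, by charge the IAO charge.

Does the path pause anywhere between its two ends? The blind forecast that the path would run in one stage holds: the path has a single stage.

What is there to look at on the climb? The ring bond C3-C4 is the one to watch. On the way up, at 27% of the stretch of the path in which the bonds change the electronic energy at B3LYP-D3(BJ)/def2-SVP in the gas phase is 30.7 kcal/mol above the minimum at the reactant end of the path, with C3-C4 at 1.99 Å (bond order 0.82).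

Where does the saddle point of the path stand? The transition state lies at 48% of the stretch of the path in which the bonds change. And the breaking bond? C3-C4 is half changed at 51% of that stretch. The blind forecast that the transition state would be central holds: judged by how far the bond changes have come, the transition state is central.

How high is that saddle point? The climb to it comes out as a 37.2 kcal/mol barrier in electronic energy above the minimum at the reactant end of the path at B3LYP-D3(BJ)/def2-SVP in the gas phase, with a 40.7 kcal/mol barrier in electronic energy above the minimum at the reactant end of the path at ωB97M-V/def2-TZVP//B3LYP-D3(BJ)/def2-SVP in the gas phase beside it. Turning to the height, the blind forecast of 35.0 kcal/mol for the barrier in electronic energy above the minimum at the reactant end of the path at B3LYP-D3(BJ)/def2-SVP in the gas phase came out 2.2 kcal/mol too low.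

Past the saddle point the bond to read is still C3-C4: at 77% of the stretch of the path in which the bonds change the electronic energy at B3LYP-D3(BJ)/def2-SVP in the gas phase is 26.6 kcal/mol above the minimum at the reactant end of the path, with C3-C4 at 2.39 Å (bond order 0.25).

The point at 77% of that stretch is not the path's end: its energy stands 21.4 kcal/mol above the minimum at the product end of the path. The whole step carries a reaction energy in electronic energy between the minima at the two ends of the path at B3LYP-D3(BJ)/def2-SVP in the gas phase that comes to 5.2 kcal/mol.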